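The reactant `CCC[C@H:7]1[CH2:5][C:1](=O)[O:3]1` is a four-membered lactone whose ring is made up of C1, C5, C7 and O3. C7 carries a propyl group and one hydrogen, and it is the only stereocentre of the molecule. C5, next to it, is a methylene carbon with two hydrogens and no other substituent. C1 is the carbonyl carbon of the lactone, and its exocyclic oxygen is bound to no other heavy atom. O3 is the ring oxygen, joined by single bonds to C1 and to C7. The step as drawn is `CCC[C@H:7]1[CH2:5][C:1](=O)[O:3]1>>CCC[CH:7]=[O:3].O=[C:1]=[CH2:5]`. As drawn, from left to right, this step is a [2+2] cycloreversion of a beta-lactone to a ketene and a carbonyl compound.

Two bonds break, C5-C7 and O3-C1, and these two share no atom. The break at C5-C7 parts the methylene carbon from the carbon that bears the propyl group; the break at O3-C1 parts the ring oxygen from the carbonyl carbon. The other two ring bonds remain: C5-C1 rises to a double bond, and C7-O3 rises to a double bond. The ring is gone and one molecule has become two. In the aldehyde `CCC[CH:7]=[O:3]`, C7 now bears the propyl group, one hydrogen and a double bond to O3, and it is a stereocentre no longer. In the ketene `[CH2:5]=[C:1]=O`, C1 now bears double bonds to C5 and to its exocyclic oxygen, and C5 keeps its two hydrogens. No hydrogen changes its atom in the drawn equation, and the propyl chain stands apart from every bond that changes.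

Counted from the reactant at its lowest located minimum: electronic energies, gas phase, geometries from B3LYP-D3(BJ)/def2-SVP throughout. The barrier of this step: 55.3 kcal/mol at B3LYP/def2-SVP; 54.1 kcal/mol at B3LYP-D3(BJ)/def2-SVP; the move, -1.2 kcal/mol. In its class, 164 steps computed alike, the same change comes to -0.6 kcal/mol in the median and to between -1.1 kcal/mol and 0.0 kcal/mol in eight of ten: this step lies under the lower end of that span. A next step of this class computed alike: its barrier at B3LYP/def2-SVP plus the class's median, give or take 0.6 kcal/mol, is what to expect at B3LYP-D3(BJ)/def2-SVP: it held in eight of ten or more of these steps. For this step the sum is 54.7 kcal/mol and the barrier at B3LYP-D3(BJ)/def2-SVP 54.1 kcal/mol: 0.6 kcal/mol apart, within the allowance; that allowance is the span's longer side: a step can lie beyond the nearer end of the span and within the allowance; with nothing added the two barriers lie 1.2 kcal/mol apart; this step is one of the 164 steps counted.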